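Which bonds have to be made and broken in `Br[C:8]([CH:2]=[CH2:7])=[CH2:1].Fc1cccc(C[CH:5]=[O:9])c1>>Fc1cccc(C[C@H:5]2[CH2:1][C:8](Br)=[CH:2][CH2:7][O:9]2)c1`? Two bonds form, C1-C5 and C7-O9. Now look at what that does to the rest of the drawing: C5-O9 drops to a single bond, C1-C8 and C2-C7 each drop to a single bond, and C8-C2 rises to a double bond. Walk round the atoms from C5 to C1, C8, C2, C7, O9 and back to C5, and you see that a ring closes, with the bromine still on C8 and the fluorine-bearing benzyl group on C5.

As drawn, from left to right, this step is a hetero-Diels-Alder reaction of a diene with a heterodienophile.

What does the saddle point look like? There the reacting atoms form a ring of six atoms, and the shape is exo. You find that structure, and the minima on both sides, optimised at B3LYP-D3(BJ)/def2-SVP; each further level you meet here is a single point on those geometries.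

So two questions are open. How high is the barrier at this saddle point? And how far does that number differ from one level to the next? What follows is electronic energy at B3LYP-D3(BJ)/def2-SVP in the gas phase, with each barrier counted from the separated molecules, wherever nothing else is named.

What does a change of basis set do? Going from B3LYP-D3(BJ)/def2-SVP to B3LYP-D3(BJ)/6-31G(d)//B3LYP-D3(BJ)/def2-SVP, in electronic energy in the gas phase, moves the barrier, counted from the separated molecules, by 1.0 kcal/mol: the two values count as about the same. And the dispersion term, what does that do? At B3LYP-D3(BJ)/def2-SVP, in electronic energy, the D3(BJ) dispersion term lowers the barrier, counted from the separated molecules, by 9.2 kcal/mol.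

Now the barriers themselves, in the same order. You start from the geometry's own level, where the calculation gives a 17.3 kcal/mol barrier at B3LYP-D3(BJ)/def2-SVP in the gas phase, in electronic energy, above the separated molecules. The single point with the other basis set yields a 16.3 kcal/mol barrier at B3LYP-D3(BJ)/6-31G(d)//B3LYP-D3(BJ)/def2-SVP in the gas phase, in electronic energy, above the separated molecules. Leave the dispersion term out and you get a 26.5 kcal/mol barrier at B3LYP/def2-SVP//B3LYP-D3(BJ)/def2-SVP in the gas phase, in electronic energy, above the separated molecules.

What about the two ends of the path? Start again from the geometry's own level, which has a reaction energy of -30.0 kcal/mol at B3LYP-D3(BJ)/def2-SVP in the gas phase, in electronic energy, between the separate, relaxed molecules of the two sides. With the other basis set, the single points yield a reaction energy of -30.1 kcal/mol at B3LYP-D3(BJ)/6-31G(d)//B3LYP-D3(BJ)/def2-SVP in the gas phase, in electronic energy, between the separate, relaxed molecules of the two sides. Leave the dispersion term out once more and you get a reaction energy of -23.1 kcal/mol at B3LYP/def2-SVP//B3LYP-D3(BJ)/def2-SVP in the gas phase, in electronic energy, between the separate, relaxed molecules of the two sides.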